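`C/[N+:3]([O-:8])=[CH:5]/c1ccc(F)cc1.C/[CH:4]=[CH:1]/C=O`

How high is the barrier when this nitrone adds to this unsaturated aldehyde, and what margin do I keep on a further step of the same class?

The bonds change in a ring of five reacting atoms at the saddle point, C5, N3, O8, C4 and C1, in this reaction: `C/[N+:3]([O-:8])=[CH:5]/c1ccc(F)cc1.C/[CH:4]=[CH:1]/C=O>>C[N:3]1[O:8][C@@H:4](C)[C@H:1](C=O)[C@H:5]1c1ccc(F)cc1`.

The step drawn here, read from left to right, is a 1,3-dipolar cycloaddition of a nitrone to an alkene.

The nitrone has a methyl group on N3, which carries the formal positive charge. O8 carries the formal negative charge and is bonded to N3 by a single bond. N3 is joined by a double bond to C5, and C5 bears one hydrogen and a phenyl ring with fluorine para to the point of attachment. The alkene partner is a four-carbon aldehyde: C4 and C1 are joined by a double bond, C4 bears a methyl group and one hydrogen, and C1 bears one hydrogen and the formyl group. Two bonds form in the step: C5-C1 joins the carbon end of the nitrone to the formyl-bearing alkene carbon, and O8-C4 joins the nitrone oxygen to the methyl-bearing one. C5-N3 drops to a single bond, and C1-C4 drops to a single bond. The product is a saturated five-membered ring with no formal charges, closed through the new C5-C1 and O8-C4 bonds; C4, C1 and C5 are stereocentres with defined configuration, bearing the methyl, formyl and fluorophenyl groups respectively. The transition state is endo, with the aldehyde's carbonyl group s-cis to the reacting C1-C4 double bond.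

Measured from the separated molecules, the two barriers share one level, B3LYP-D3(BJ)/def2-SVP in the gas phase, which also gave geometries and harmonic frequencies; in this class two molecules meet at the saddle point.

No vibration is ever at rest; what all of them keep at absolute zero is the zero-point energy, and its change enters the barrier.

With zero-point energy the barrier of this step reads 6.1 kcal/mol, in electronic energy 4.5 kcal/mol: they differ by the correction, +1.6 kcal/mol.

319 of this class's steps give a median correction of +1.6 kcal/mol; their middle four fifths span +1.2 kcal/mol to +1.9 kcal/mol; the step told here lies inside that range.

Adding 1.6 kcal/mol to the electronic barrier of each of these steps gave the one with zero-point energy to within 0.4 kcal/mol in at least four cases in five: the margin to keep.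

4.5 kcal/mol plus 1.6 kcal/mol makes 6.1 kcal/mol; computed: 6.1 kcal/mol; the gap, 0.0 kcal/mol, lies inside the margin.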